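Notes on one pair of peracid epoxidations. The drawing, for the hydroxymethyl member: `C[C:4](CO)=[CH2:1].N#Cc1cccc([C:2](=[O:7])[O:3][OH:9])c1>>C[C@@:4]1(CO)[CH2:1][O:9]1.N#Cc1cccc([C:2]([OH:7])=[O:3])c1`. In the alkene `[CH2:1]=[C:4](C)CO`, C4 carries a methyl group and a hydroxymethyl group, and C1 is a bare methylene end. The oxidant `N#Cc1cccc([C:2](=[O:7])[O:3][OH:9])c1` has a cyano group on its ring. Its terminal oxygen O9 bears H9, O3 links O9 to the carbonyl carbon C2, and C2 also carries O7. As drawn, C1-O9, C4-O9 and H9-O7 form, while O9-H9 and O9-O3 break. The ring product `C[C@@]1(CO)CO1` is an epoxide, a three-membered ring.

The methyl member starts from `[CH2:1]=[C:4](C)C`, with the same oxidant. Its C4 has a second methyl group where the hydroxymethyl group stood. The one change sits on C4 itself, an atom that gains a bond, and the hydroxyl oxygen is attached to the carbon next to C4.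

The forecaster reasoned that the hydroxyl oxygen would withdraw a little through the intervening carbon and leave the double bond slightly less nucleophilic. It also reasoned that in the gas phase the hydroxyl hydrogen could reach O7 or O3 at the transition state and anchor the peracid over the double bond. The forecaster judged that this directing effect would outweigh the inductive penalty. It expected the hydroxymethyl member to have the lower barrier and guessed a figure for the gap.

The level is ωB97M-V/def2-TZVP//B3LYP-D3(BJ)/def2-SVP in the gas phase, the energies are given in electronic energy and a barrier is counted from the separated molecules, unless something else is named. The blind forecast that the hydroxymethyl member would have the lower barrier holds: the barrier in electronic energy above the separated molecules at ωB97M-V/def2-TZVP//B3LYP-D3(BJ)/def2-SVP in the gas phase for the hydroxymethyl member, 17.0 kcal/mol, is lower than that for the methyl member, 18.4 kcal/mol. On the size of the gap, the blind forecast of 2.0 kcal/mol for the gap by which the hydroxymethyl member would lie below the other, both barriers taken in electronic energy above the separated molecules at ωB97M-V/def2-TZVP//B3LYP-D3(BJ)/def2-SVP in the gas phase, came out 0.6 kcal/mol too large, which counts as a hit. From one member to the other, the barrier in electronic energy above the separated molecules at ωB97M-V/def2-TZVP//B3LYP-D3(BJ)/def2-SVP in the gas phase of the hydroxymethyl member lies 1.4 kcal/mol below that of the methyl member. For comparison, the barrier in electronic energy above the separated molecules at B3LYP-D3(BJ)/def2-SVP in the gas phase for the methyl member, 8.1 kcal/mol, is higher than that for the hydroxymethyl member, 4.7 kcal/mol.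

Now the transition states. By bond order is meant the Wiberg bond order in the IAO basis, by charge the IAO charge, at B3LYP-D3(BJ)/def2-SVP. The changed group sits on C4. The bond to ask about next is C4-O9. C4-O9 at the transition state of the methyl member, 2.17 Å, is shorter than that bond at the transition state of the hydroxymethyl member, 2.24 Å. At the transition state of the methyl member, C4-O9 is further along than O9-H9.

The remaining bonds, member by member. The methyl member's saddle point has C1-O9 at 2.08 Å and C4-O9 at 2.17 Å and H9-O7 at 1.67 Å and O9-H9 at 1.00 Å and O9-O3 at 1.81 Å at the transition state of the methyl member. The hydroxymethyl member's has C1-O9 at 2.08 Å and C4-O9 at 2.24 Å and H9-O7 at 1.65 Å and O9-H9 at 1.01 Å and O9-O3 at 1.81 Å at the transition state of the hydroxymethyl member. The two members are about the same in the C1-O9 distance, the H9-O7 distance, the O9-H9 distance, the O9-O3 distance, the charge on C1, the charge on O9, the charge on H9, the charge on O3 and the charge on O7, all at the transition state.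

The carbon that carries the change is the atom to check for charge. The charge on C4 at the transition state of the hydroxymethyl member, 0.10 e, is more negative than that at the transition state of the methyl member, 0.14 e.

Next, how each member's bonds stand against one another. At the transition state of the methyl member, C1-O9 is further along than H9-O7, and at the transition state of the methyl member, O9-O3 is further along than H9-O7. At the transition state of the hydroxymethyl member, H9-O7 is less advanced than C1-O9, and at the transition state of the hydroxymethyl member, H9-O7 is less advanced than O9-O3. On the place along the path, the transition state is early in both members.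

For the end of the step, the reaction energy in electronic energy between the separate, relaxed molecules of the two sides at ωB97M-V/def2-TZVP//B3LYP-D3(BJ)/def2-SVP in the gas phase for the hydroxymethyl member, -54.9 kcal/mol, is lower than that for the methyl member, -52.6 kcal/mol.

And the C4-O9 distance at the transition state: does it go along with the barrier here?

In this pair the lower barrier in electronic energy above the separated molecules at ωB97M-V/def2-TZVP//B3LYP-D3(BJ)/def2-SVP in the gas phase goes with the longer C4-O9 distance at the transition state.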